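Good, let's take this one together and begin with what is drawn. In the furan `Br[c:8]1[cH:4][cH:1][cH:9]o1` the bromine sits on C8, right beside the ring oxygen, and C9, on the other side of that oxygen, carries only hydrogen. In the acrylamide `[CH2:5]=[CH:7]C(=O)NC` the amide group sits on C7, and C5 is the bare methylene end.

What can these two molecules do with each other? Each end of the furan can bond to either end of the double bond. On the meta paths C8-C5 and C9-C7 form, as in `CNC(=O)[C@H:7]1[CH2:5][C@:8]2(Br)[CH:4]=[CH:1][C@H:9]1O2` and `CNC(=O)[C@H:7]1[CH2:5][C@@:8]2(Br)[CH:4]=[CH:1][C@@H:9]1O2`. On the ortho paths C8-C7 and C9-C5 form, as in `CNC(=O)[C@H:7]1[CH2:5][C@@H:9]2[CH:1]=[CH:4][C@@:8]1(Br)O2` and `CNC(=O)[C@H:7]1[CH2:5][C@H:9]2[CH:1]=[CH:4][C@:8]1(Br)O2`. In the same step C4-C1 rises to a double bond, and C8-C4, C1-C9 and C5-C7 each drop to a single bond. Either way two bonds form, the reacting atoms make a ring of six at the transition state, and on all four paths the amide carbonyl is s-cis to the reacting double bond beside it. Each regiochemistry comes in two shapes, which gives you exo meta, exo ortho, endo meta and endo ortho.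

What would you expect from the structures alone? The forecaster reasoned that the bromine would push electron density toward C9. It reasoned that the amide would make C5 the more electrophilic end. The forecaster judged that pairing C9 with C5 would be the best match, and that this pairing would lead to the ortho paths. It thought that joining C8 to C5 would be electronically mismatched, so both meta paths should lie above both ortho paths. Within each pair the forecaster expected that the endo arrangement would gain a small stabilization from the amide carbonyl, and that endo should sit below exo. The forecaster judged that regiochemistry would settle the order first and the endo-exo split second.

The level is ωB97M-V/def2-TZVP//B3LYP-D3(BJ)/def2-SVP in the gas phase and the energies are given in electronic energy, unless something else is named; a barrier is counted from the separated molecules. On the order of the four barriers: the blind forecast that the barriers would rise in the order the endo ortho path, the exo ortho path, the endo meta path and the exo meta path does not hold: in rising order of the barrier in electronic energy above the separated molecules at ωB97M-V/def2-TZVP//B3LYP-D3(BJ)/def2-SVP in the gas phase: the endo ortho path, 16.2 kcal/mol; the endo meta path, 17.6 kcal/mol; the exo ortho path, 19.3 kcal/mol, and the exo meta path, 19.7 kcal/mol, about the same. The series covers a range of 3.5 kcal/mol between the lowest and the highest value of the barrier in electronic energy above the separated molecules at ωB97M-V/def2-TZVP//B3LYP-D3(BJ)/def2-SVP in the gas phase in the series.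

Now set the two endo paths side by side. The endo ortho path is favoured over the endo meta path, of the paths computed, and the barrier in electronic energy above the separated molecules at ωB97M-V/def2-TZVP//B3LYP-D3(BJ)/def2-SVP in the gas phase of the endo meta path lies 1.4 kcal/mol above that of the endo ortho path. Stay with the ortho paths for a moment: the barrier in electronic energy above the separated molecules at ωB97M-V/def2-TZVP//B3LYP-D3(BJ)/def2-SVP in the gas phase of the exo ortho path lies 3.1 kcal/mol above that of the endo ortho path.

Where do the four transition states stand on the way to the adducts? For the bookkeeping, bond orders are Wiberg bond orders in the IAO basis and charges are IAO charges, at B3LYP-D3(BJ)/def2-SVP. Take the exo paths: the two forming bonds have made 44% of their change in bond order on average at the transition state of the exo meta path, and the two forming bonds have made 44% of their change in bond order on average at the transition state of the exo ortho path. Now the endo paths: the two forming bonds have made 44% of their change in bond order on average at the transition state of the endo meta path, and the two forming bonds have made 44% of their change in bond order on average at the transition state of the endo ortho path. The transition state is central in all four paths.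

And how evenly do the two new bonds form? The exo pair shows a synchronicity of 0.85 at the transition state of the exo meta path and a synchronicity of 0.79 at the transition state of the exo ortho path. The endo pair shows a synchronicity of 0.84 at the transition state of the endo meta path and a synchronicity of 0.82 at the transition state of the endo ortho path. One of the four paths lets you compare its two new bonds directly: at the transition state of the exo ortho path, C8-C7 is less advanced than C9-C5.

Now look at the carbon that carries the bromine. The meta pair shows a charge of 0.12 e on C8 at the transition state of the exo meta path and a charge of 0.12 e on C8 at the transition state of the endo meta path. The ortho pair shows a charge of 0.10 e on C8 at the transition state of the exo ortho path and a charge of 0.10 e on C8 at the transition state of the endo ortho path.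

Turn finally to the products, one path at a time. Here comes a reaction energy on the exo meta path of -16.8 kcal/mol in electronic energy between the separate, relaxed molecules of the two sides at ωB97M-V/def2-TZVP//B3LYP-D3(BJ)/def2-SVP in the gas phase. Next comes a reaction energy on the exo ortho path of -18.8 kcal/mol in electronic energy between the separate, relaxed molecules of the two sides at ωB97M-V/def2-TZVP//B3LYP-D3(BJ)/def2-SVP in the gas phase. Beside it stands a reaction energy on the endo meta path of -17.9 kcal/mol in electronic energy between the separate, relaxed molecules of the two sides at ωB97M-V/def2-TZVP//B3LYP-D3(BJ)/def2-SVP in the gas phase. Then comes a reaction energy on the endo ortho path of -19.2 kcal/mol in electronic energy between the separate, relaxed molecules of the two sides at ωB97M-V/def2-TZVP//B3LYP-D3(BJ)/def2-SVP in the gas phase.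

Does the reaction energy go along with the barrier here?

Among the four paths, in every pair that differs in both, the lower barrier in electronic energy above the separated molecules at ωB97M-V/def2-TZVP//B3LYP-D3(BJ)/def2-SVP in the gas phase goes with the lower reaction energy between the separate, relaxed molecules of the two sides; in two further pairs the barrier differs though the reaction energy does not.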